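The forecaster's first thought on seeing `n1c(-c2cnc(n[c:3]2[O-:1])-c2ccccc2OCC=C)nn[nH]1.[CH3:8][Br:9]>>c1(nn[nH]n1)-c1[c:3](nc(nc1)-c1c(OCC=C)cccc1)[O:1][CH3:8].[Br-:9]` was that the oxygen anion O1 would attack C8 and bromide would leave from the opposite side. In the forecaster's view, the negative charge on O1 should spread into the pyrimidine ring, and the tetrazole ring should delocalize it further. It judged that the aryl ether substituent would add polarizability. The forecaster reasoned that such an anion would be stable and only weakly basic at oxygen, so the barrier should be somewhat higher than for a phenoxide. The forecaster argued that the two partners would stay bound to each other, so the free energy barrier should sit close to the electronic one, perhaps slightly above it. The forecaster expected a weak oxygen nucleophile to leave the carbon-bromine bond C8-Br9 clearly stretched at the transition state. It expected the forming O1-C8 bond to stay well longer there than the final ether bond.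

The drawing shows a substitution of halide by an aryloxide.

As drawn, O1 is bonded to C3 of a six-membered ring with two nitrogen atoms. That ring also bears a tetrazole ring and a benzene ring, and the benzene ring carries an allyl ether group. O1 bears the formal negative charge, and C8 is the carbon of bromomethane. Two bonds change as drawn: O1-C8 forms and C8-Br9 breaks. In the product O1 carries the methyl group, and bromide stands as an anion.

A neural network potential named OrbMol v2 gave energies and coordinates. Barriers count from the partners' complex, in gas-phase free energy (1 atm, 298 K, low modes treated after Grimme), save where noted.

How high is the climb? It comes out as a barrier of 16.1 kcal/mol. The blind guess of 15.0 kcal/mol for the barrier lay 1.1 kcal/mol too low. A single starting conformer stands behind the barrier.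

The next question is what the saddle point looks like. Charges and Wiberg bond orders come from GFN2-xTB. The optimised structure carries an O1-C8 bond order of 0.32 at the saddle and a C8-Br9 bond order of 0.57. Beside these stands a C3-O1 bond order of 1.44. On the two partners, the substrate has given up charge at the transition state, and the bromomethane has taken up charge at the transition state.

Now the lengths, taking the new ether bond in its two pictures. The product has an O1-C8 separation of 1.45 Å at the end of the path, and the saddle point has O1-C8 at 2.01 Å at the transition state. Concerning this bond, the forecast of 1.95 Å for O1-C8 ended up 0.06 Å too short.

The bond to bromine comes next. The reactant has C8-Br9 of length 1.96 Å at the path's reactant end, and the saddle point has C8-Br9 measuring 2.40 Å in the transition structure. The forecast of 2.36 Å for C8-Br9 ended up 0.04 Å too short. The potential was built to copy ωB97M-V/def2-TZVPD.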